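How high is the barrier for this step, and what exactly is that number counted from?

Let us begin with the drawing: `C[C:5]#[N+:3][CH2-:9].C[C:1](C)=[CH:7]CC#N>>C[C:5]1=[N:3][CH2:9][C@H:7](CC#N)[C:1]1(C)C`. In the first partner, C5 carries a methyl group and is joined to N3, which carries the formal positive charge. N3 is joined to C9, a methylene end with the formal negative charge. In the second partner, C1 carries two methyl groups and is double-bonded to C7, which carries a hydrogen and a short chain ending in a cyano group. As drawn, from left to right, this step is a 1,3-dipolar cycloaddition of a nitrile ylide to an alkene. Two bonds form, C5-C1 and C9-C7. The product as drawn holds a five-membered ring with one carbon-nitrogen double bond.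

What would one expect from these structures alone? The forecaster reasoned that the ylide would be a very reactive dipole with a strongly nucleophilic C9. It reasoned that the cyano group sat too far from the double bond to activate it. The forecaster judged that the methyl groups on C1 and C5 would push the barrier up somewhat. It reasoned that one carbon-carbon pi bond and the weak formal dipole would be traded for two sigma bonds. It expected a strongly exothermic step, with the geminal methyl groups offsetting the gain slightly.

Now for numbers, and a convention comes with them. What follows is electronic energy at ωB97M-V/def2-TZVP on geometries from B3LYP-D3(BJ)/def2-SVP in the gas phase, with each barrier counted from the separated molecules, wherever nothing else is named. On that footing the calculation arrives at a 6.4 kcal/mol barrier above the separated molecules, in electronic energy at ωB97M-V/def2-TZVP//B3LYP-D3(BJ)/def2-SVP in the gas phase. The blind forecast of 11.0 kcal/mol for the barrier in electronic energy above the separated molecules at ωB97M-V/def2-TZVP//B3LYP-D3(BJ)/def2-SVP in the gas phase came out 4.6 kcal/mol too high.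

Next, the starting point of the count. The two partners can also rest together as a complex, and that minimum is a zero of its own. Measured from there, the step has a 12.6 kcal/mol barrier above the complex of the two partners, in electronic energy at ωB97M-V/def2-TZVP//B3LYP-D3(BJ)/def2-SVP in the gas phase. The two zeros can also be set side by side at the level of the geometries. Counted from the complex of the two partners the barrier in electronic energy at B3LYP-D3(BJ)/def2-SVP in the gas phase is 7.8 kcal/mol higher than counted from the separated molecules. One caution: in a basis of this size each partner borrows the other's basis functions once the two are close, which lowers the complex and the transition state by a few kcal/mol against the separated molecules (basis-set superposition).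

Now keep the geometries and change the level of theory. With the saddle point and the minima on both sides kept as optimised at B3LYP-D3(BJ)/def2-SVP, the barrier in electronic energy above the separated molecules in the gas phase comes to 3.3 kcal/mol at B3LYP-D3(BJ)/def2-SVP, 12.8 kcal/mol at B3LYP/6-31G(d), 2.2 kcal/mol at B3LYP-D3(BJ)/6-31G(d), 6.3 kcal/mol at M06-2X/def2-TZVP and 6.4 kcal/mol at ωB97M-V/def2-TZVP. Taking one change at a time, in electronic energy in the gas phase, the change from B3LYP-D3(BJ)/def2-SVP to B3LYP/6-31G(d)//B3LYP-D3(BJ)/def2-SVP raises the barrier, counted from the separated molecules, by 9.5 kcal/mol. Likewise, in electronic energy in the gas phase, the change from B3LYP-D3(BJ)/def2-SVP to M06-2X/def2-TZVP//B3LYP-D3(BJ)/def2-SVP raises the barrier, counted from the separated molecules, by 3.0 kcal/mol.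

Last comes the medium around the molecules. The barrier, counted from the separated molecules, rises by 1.7 kcal/mol on the way from the gas phase into a conductor-like polarizable continuum model of toluene, at B3LYP-D3(BJ)/def2-SVP, in electronic energy. In the second model of that solvent, the barrier, counted from the separated molecules, rises by 2.8 kcal/mol on the way from the gas phase into the SMD (solvation model based on density) continuum model of toluene, at B3LYP-D3(BJ)/def2-SVP, in electronic energy. Turning to the other solvent, the barrier, counted from the separated molecules, rises by 3.0 kcal/mol on the way from the gas phase into a conductor-like polarizable continuum model of acetonitrile, at B3LYP-D3(BJ)/def2-SVP, in electronic energy. And in its second model, the barrier, counted from the separated molecules, rises by 3.8 kcal/mol on the way from the gas phase into the SMD (solvation model based on density) continuum model of acetonitrile, at B3LYP-D3(BJ)/def2-SVP, in electronic energy.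

Where does the step lead? The path ends with a reaction energy of -70.5 kcal/mol between the minima at the two ends of the path, in electronic energy at ωB97M-V/def2-TZVP//B3LYP-D3(BJ)/def2-SVP in the gas phase. The path also shows a reaction energy of -61.5 kcal/mol between the minima at the two ends of the path, in electronic energy at B3LYP-D3(BJ)/def2-SVP in the gas phase. The step has a reaction energy of -78.1 kcal/mol between the separate, relaxed molecules of the two sides, in electronic energy at ωB97M-V/def2-TZVP//B3LYP-D3(BJ)/def2-SVP in the gas phase. The blind forecast of -52.0 kcal/mol for the reaction energy in electronic energy between the separate, relaxed molecules of the two sides at ωB97M-V/def2-TZVP//B3LYP-D3(BJ)/def2-SVP in the gas phase came out 26.1 kcal/mol too high.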